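Which groups sit on the reacting atoms of `CC(=O)OC[C:6]#[N+:8][CH-:5]/[C:7](C)=[N:2]/C1CC1>>CC(=O)OC[c:6]1[n:8][cH:5][c:7](C)[n:2]1C1CC1`? C6 carries an acetoxymethyl group and is triply bonded to N8. N2 carries a cyclopropyl group and is doubly bonded to C7, and C7 also carries a methyl group.

As drawn, from left to right, this step is a ring closure of a C-imidoyl nitrile ylide to an imidazole.

Where do the formal charges lie in the reactant? N8 bears the positive charge. C5, which carries one hydrogen, bears the negative charge and links N8 to C7. The open chain runs C6, N8, C5, C7, N2, with C6 and N2 at its ends.

Which bonds change? C6-N2 forms and closes the chain. With the product written in localised bonds, C7-N2 drops to a single bond and C5-C7 rises to a double bond. C6-N8, triple in the reactant, is double in that form.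

What is new in the product? It is a neutral five-membered ring. C6 now stands between the two ring nitrogens, and N2 is bonded to C6, C7 and the cyclopropyl group.

Geometries from B3LYP-D3(BJ)/def2-SVP; on them electronic energies in the gas phase, barriers from the reactant at its lowest located minimum. This step's barrier reads 2.9 kcal/mol at B3LYP-D3(BJ)/def2-SVP and 4.1 kcal/mol at B3LYP-D3(BJ)/def2-TZVP, a move by +1.2 kcal/mol. In its class the 77 steps computed alike have a median move of +0.3 kcal/mol; the middle eight tenths reach from -0.1 kcal/mol to +0.8 kcal/mol: this step lies over the upper end of that span. Little comes from the class's median move, +0.3 kcal/mol, so look to the allowance; the B3LYP-D3(BJ)/def2-TZVP barrier of a next step computed alike is estimated from its B3LYP-D3(BJ)/def2-SVP barrier by adding the class's median, and 0.5 kcal/mol is the allowance: the sum lay that near in eight of ten or more of the steps counted. Taken as it is, this step's barrier at B3LYP-D3(BJ)/def2-SVP misses the one at B3LYP-D3(BJ)/def2-TZVP by 1.2 kcal/mol; counting the median in, the sum is 3.2 kcal/mol, the distance 0.9 kcal/mol: outside the allowance. This step does not belong to the 77 steps counted.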